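Look at the two molecules on the board, `Clc1ccc(/[CH:7]=[S+:4]/[O-:6])cc1` and `c1coc([C:8]#[CH:1])c1`. In the sulfur compound, C7 carries a hydrogen and a chlorophenyl ring, and it is doubly bonded to S4. S4 is drawn with a positive charge, and O6 beside it with a negative one. In the other molecule, a triple bond joins C8, which carries a furan ring, to C1, which carries a hydrogen.

What can these two do? The ends C7 and O6 must each find one alkyne carbon, and you can pair them in two ways. On the path called substituted carbon at carbon, C7-C8 forms and O6-C1 forms: `Clc1ccc(/[CH:7]=[S+:4]/[O-:6])cc1.c1coc([C:8]#[CH:1])c1>>Clc1ccc([C@@H:7]2[S:4][O:6][CH:1]=[C:8]2c2ccco2)cc1`. On the path called substituted carbon at oxygen, C7-C1 forms and O6-C8 forms: `Clc1ccc(/[CH:7]=[S+:4]/[O-:6])cc1.c1coc([C:8]#[CH:1])c1>>Clc1ccc([C@@H:7]2[S:4][O:6][C:8](c3ccco3)=[CH:1]2)cc1`. The names tell you where the furan-bearing carbon C8 ends up. In both products, C7-S4 drops to a single bond and the triple bond between C1 and C8 becomes a double bond. At either transition state, the reacting atoms form a ring of five atoms.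

Which pairing would you bet on from the structures alone? The forecaster reasoned that C7 would be the electrophilic end of the dipole and that O6 would be the nucleophilic end. It reasoned that C1 would be the more nucleophilic alkyne carbon and that the furan ring on C8 would spread developing charge. The forecaster argued that bonding C7 to C1 and O6 to C8 would therefore match this polarity. It thought that joining C7 to C8 would bring the two aryl rings onto neighbouring ring carbons and that joining C7 to C1 would keep them apart. The forecaster expected that conjugation of the furan ring with the new double bond would also be felt somewhat at the transition state. The forecaster expected that the substituted carbon at oxygen path would have the lower barrier.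

Energies are given in electronic energy at ωB97M-V/def2-TZVP//B3LYP-D3(BJ)/def2-SVP in the gas phase, unless something else is named, and a barrier is counted from the separated molecules. On the two barriers, the blind forecast that the substituted carbon at oxygen path would have the lower barrier does not hold: the barrier in electronic energy above the separated molecules at ωB97M-V/def2-TZVP//B3LYP-D3(BJ)/def2-SVP in the gas phase on the substituted carbon at oxygen path, 19.3 kcal/mol, and that on the substituted carbon at carbon path, 18.6 kcal/mol, are about the same.

How far apart do they stand? The barrier in electronic energy above the separated molecules at ωB97M-V/def2-TZVP//B3LYP-D3(BJ)/def2-SVP in the gas phase of the substituted carbon at carbon path and that of the substituted carbon at oxygen path lie 0.7 kcal/mol apart, which counts as about the same. The substituted carbon at carbon path and the substituted carbon at oxygen path lie too close to name a winner.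

Now you can look inside the two transition states. The bond orders are of Wiberg's kind, in the IAO basis and the charges are IAO charges, at B3LYP-D3(BJ)/def2-SVP. The transition state is early in both paths. The two paths are about the same in the mean share of their change in bond order that the two forming bonds have made and the charge on C7, all at the transition state.

Where do the two part? Take the balance between the forming bonds: the synchronicity at the transition state of the substituted carbon at oxygen path, 0.53, is smaller than that at the transition state of the substituted carbon at carbon path, 0.81. Which forming bond has come the greater distance on the substituted carbon at oxygen path? C7-C1 is further along than O6-C8 at the transition state of the substituted carbon at oxygen path.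

Turn next to the atoms that are taking up new partners. The charge on O6 at the transition state of the substituted carbon at oxygen path, -0.74 e, is more negative than that at the transition state of the substituted carbon at carbon path, -0.65 e. On the substituted carbon at oxygen path, you find C1 with a charge of -0.20 e at the transition state of the substituted carbon at oxygen path and C8 with a charge of 0.02 e. On the substituted carbon at carbon path, you find C8 with a charge of -0.10 e at the transition state of the substituted carbon at carbon path and C1 with a charge of -0.08 e.

And the two products, `Clc1ccc([C@@H]2SOC=C2c2ccco2)cc1` and `Clc1ccc([C@H]2C=C(c3ccco3)OS2)cc1`? The reaction energy in electronic energy between the separate, relaxed molecules of the two sides at ωB97M-V/def2-TZVP//B3LYP-D3(BJ)/def2-SVP in the gas phase on the substituted carbon at oxygen path, -54.5 kcal/mol, and that on the substituted carbon at carbon path, -55.0 kcal/mol, are about the same.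

And the same two barriers from the geometry calculation? The barrier in electronic energy above the separated molecules at B3LYP-D3(BJ)/def2-SVP in the gas phase on the substituted carbon at carbon path, 7.8 kcal/mol, is lower than that on the substituted carbon at oxygen path, 9.5 kcal/mol.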